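`C[O:5][CH2:8]/[N:1]=[CH:6]\N`

C6-O5 has to be made and C8-O5 has to be broken in `C[O:5][CH2:8]/[N:1]=[CH:6]\N>>C[O:5][CH:6](N)[N:1]=[CH2:8]`. The bonds that change in this step: a carbon-oxygen bond forms, a carbon-oxygen bond breaks, a carbon-nitrogen single bond becomes a double bond and a carbon-nitrogen double bond becomes a single bond; the members of its class, steps that start from one molecule, drawn from a public data set and recomputed here, share this pattern. The class takes in which changing bonds share an atom and leaves out all else in a structure; in size the members go up to 9 non-hydrogen atoms. The reactant is a single open chain. Its heavy atoms run from a methyl group to O5, from O5 to the methylene carbon C8, from C8 to N1, and across a double bond from N1 to C6, which carries one hydrogen and an amino group. N1 bears no hydrogen; its two neighbours, C8 and C6, are the two carbons that O5 is bonded to in the course of the step. The carbon-nitrogen pair is rewritten as well: C6-N1 drops to a single bond and C8-N1 rises to a double bond. At the saddle point the reacting atoms O5, C8, N1 and C6 form a ring of four atoms. New in the product are the methoxy group on C6, which now also bears the amino group, one hydrogen and N1, and the terminal methylene end at C8, double-bonded to N1 with its two hydrogens. B3LYP-D3(BJ)/def2-SVP, gas phase, for energies, geometries and harmonic frequencies alike; in this class one molecule passes through the saddle point, and both barriers count from the minimum at the reactant end of the path. At absolute zero the vibrations still hold energy, the zero-point energy; its change up to the saddle point corrects the electronic barrier. For this step the calculation gives 64.3 kcal/mol in electronic energy and 61.5 kcal/mol with zero-point energy: its correction is -2.8 kcal/mol. Counted over 66 of the class's steps, the correction has a median of -2.2 kcal/mol; the middle four fifths reach from -2.8 kcal/mol to -1.3 kcal/mol; the step told here lies at the lower end of that range. With 2.2 kcal/mol taken off, the electronic barrier met the barrier with zero-point energy within 0.9 kcal/mol in at least four of five counted steps; the same serves for a further step of the class. Checked on this step itself: 62.1 kcal/mol from the rule, 61.5 kcal/mol from the calculation, a distance of 0.6 kcal/mol, inside the margin.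

How often such an estimate holds was counted on some computed cases of the class; for further cases it may hold less often.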